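`[H]/N=[C:6](/N)[C:2](C)(C)[NH:3][C:7](=O)O`

On C2 of the reactant sit two methyl groups, and this carbon links the amidine carbon C6 to N3, the nitrogen of a carbamic acid group: `[H]/N=[C:6](/N)[C:2](C)(C)[NH:3][C:7](=O)O>>C[C:2](C)=[NH:3].[H]/N=[C:6](/N)[C:7](=O)O`. In this step a carbon-carbon bond forms, a carbon-carbon bond breaks, a carbon-nitrogen bond breaks and a carbon-nitrogen single bond becomes a double bond; the steps of its class, steps that start from one molecule, taken from two public data sets and computed anew, all share this pattern of bonds between the same elements. Membership goes by the changing bonds and by which of them share an atom, not by what else the molecule bears; the largest member has 10 non-hydrogen atoms.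

The reactant is one neutral molecule with a chain of four reacting atoms, C6, C2, N3 and C7, each bonded to the next. C6 is the centre of the amidine: it bears an imino group and an amino group, and its remaining bond goes to C2. C2 bears the two methyl groups and is singly bonded to C6 and N3. N3 stands between C2 and C7 and carries one hydrogen. C7 bears a carbonyl oxygen and a hydroxyl group, and its remaining bond goes to N3. None of C6, C2 and C7 bears a hydrogen; the sole hydrogen on a reacting atom is that of N3. C6 and C7 stand at the two ends of the chain and share no bond in the reactant. The new bond C7-C6 forms between these two ends. C2-C6 breaks, N3-C7 breaks, and C2-N3 rises to a double bond. At the saddle point the reacting atoms C2, N3, C7 and C6 form a ring of four atoms. The products are two molecules: an imine, in which C2 now has its double bond to N3, and a second amidine, in which C6 now bears C7 as a carboxyl group.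

The two barriers are taken from the minimum at the reactant end of the path; one level serves throughout, B3LYP-D3(BJ)/def2-SVP in the gas phase, for geometries and harmonic frequencies too; in this class one molecule passes through the saddle point. The energy that vibrations keep at absolute zero, the zero-point energy, differs between starting point and saddle point: that difference is added to the electronic barrier. In electronic energy the barrier is 91.5 kcal/mol, with zero-point energy 88.1 kcal/mol: this step's correction comes to -3.4 kcal/mol. 151 of this class's steps give a median correction of -3.2 kcal/mol; their middle four fifths span -4.2 kcal/mol to -2.4 kcal/mol; the step told here lies inside that range. A margin of 1.0 kcal/mol around the electronic barrier less 3.2 kcal/mol took in at least four in five of these steps: keep it for a further step. Applied here the rule yields 88.3 kcal/mol, the calculation 88.1 kcal/mol; that leaves 0.2 kcal/mol, which is inside the margin.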